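The account opens at the reactant end of the path, before any bond has started to change, with one neutral molecule. The step as drawn is `C[C:4](=O)[O:6]/[C:7](C)=[CH:3]\[C:5](C(F)F)=[O:8]>>C[C:4](=O)[O:8]/[C:5](C(F)F)=[CH:3]\[C:7](C)=[O:6]`. As drawn, from left to right, this step is a 1,5-shift of an acyl group between the two oxygens of an enol ester of a 1,3-dicarbonyl compound. The reactant, `C[C:4](=O)[O:6]/[C:7](C)=[CH:3]\[C:5](=[O:8])C(F)F`, bears an acetyl group on O6. The carbonyl carbon of that group, C4, carries a methyl group and a doubly bonded oxygen without a label, and its third neighbour is O6. O6 is attached to the alkene carbon C7, which also carries a methyl group. C7 is doubly bonded to C3, a carbon with one hydrogen. C3 is singly bonded to C5, the carbon of a ketone group, whose oxygen is O8 and whose other substituent is a difluoromethyl group. As drawn, O6 and C5 stand cis across the double bond between C7 and C3. The atoms O6, C7, C3, C5 and O8 form the chain that links the two oxygens between which the acetyl group moves.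

The product, `C[C:7](=[O:6])/[CH:3]=[C:5](\[O:8][C:4](C)=O)C(F)F`, carries the acetyl group on O8. At C4, one bond is made and one is lost: O8-C4 forms and O6-C4 breaks. The acetyl group keeps its methyl group and its carbonyl oxygen on both sides of the arrow. Along the chain, the double bonds change places. C5-C3 rises to a double bond and C7-O6 rises to a double bond, while O8-C5 drops to a single bond and C3-C7 drops to a single bond. O6 ends as the oxygen of a ketone group at C7, which keeps its methyl group. O8 ends as the ester oxygen on C5, which keeps its difluoromethyl group. C3 keeps its hydrogen and stands between C5 and C7 in both structures. As drawn, O8 and C7 stand cis across the new double bond at C3. The two ends of the step differ in the carbon that bears the ester oxygen: the methyl-bearing C7 in the reactant, the difluoromethyl-bearing C5 in the product. No hydrogen moves, and no atom carries a formal charge in either structure.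

Energies are electronic, at B3LYP-D3(BJ)/def2-SVP in the gas phase, counted from the minimum at the reactant end of the path; how far a bond has come means the share made of its change in Wiberg bond order between the path's two ends. 13.1 kcal/mol is the barrier, +0.6 kcal/mol the reaction energy. At the saddle point O8-C4 measures 1.77 Å (bond order 0.44) and O6-C4 measures 1.78 Å (bond order 0.44). At the saddle point the two forming and breaking bonds have come 51% of their way on the mean; its class, 73 steps computed alike, has a median of 50%, with eight of ten from 49% to 51%: this step lies at the upper edge of that span, within a point of its end. Halved at the median of their reaction energies, +0.3 kcal/mol, these steps show a median of 50% at the saddle points of the half with the lower reaction energies and of 51% in the other half: within a point of each other: in this class the two halves do not part; this step is of the half with the higher reaction energies. From class to class: of the 87 classes computed alike, the third whose median reaction energies are the most downhill (-107.9 kcal/mol to -31.5 kcal/mol) has its classes' saddle points at a median of 27%, the middle third 39%, the third at the uphill end (-9.5 kcal/mol to +39.7 kcal/mol) 51%; this step's class, at +0.3 kcal/mol, is of the last third; for related steps textbooks know this direction, the more downhill the earlier the saddle point, as the Hammond postulate. Within one point of the median of this step's class: there lie eight of ten or more of its steps, and so much a next step of the class has to allow for.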